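How high is the barrier for this step, you ask? Good question, and we will reach the number at the end, once we have seen what moves. Here are the thiophene aldehyde and the ruthenium complex, with the start and the end of the step: `CC#Cc1ccc(-c2ccc([CH:5]=[O:4])s2)s1.[RuH2:3]<-1<-2(<-[P](c3ccccc3)(c3ccccc3)CC[NH:6]2CC[P]1(c1ccccc1)c1ccccc1)<-[C-]#[O+]>>CC#Cc1ccc(-c2ccc([CH2:5][O-:4])s2)s1.[RuH+:3]<-1<-2(<-[C-]#[O+])<-[P](c3ccccc3)(CC[NH:6]2CC[P]1(c1ccccc1)c1ccccc1)c1ccccc1`

The step is the shift of a hydride from a pincer complex of ruthenium to a carbonyl group, as far as the ion pair. The organic partner has a formyl group on a thiophene ring, whose carbon is C5 and whose oxygen is O4. That ring is joined directly to a second thiophene ring, which carries a propynyl group. The geometries and energies stem from OrbMol v2, which is a neural network potential. Now read the metal. In the starting complex Ru3 bears carbon monoxide and an amine pincer with two diphenylphosphino arms. Ethylene bridges tie N6 to both arms, and each arm completes a chelate ring on Ru3. Ru3 also carries H3 and a second hydride, while N6 carries H6.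

Which atoms move? As the drawing has it, C5-H3 forms, and Ru3-H3 breaks. In the end form, O4 carries the negative charge and Ru3 the positive charge. Both thiophene rings, the propynyl group and the carbon monoxide keep their bonds on both sides of the drawing. The two drawn molecules lie together as a single complex at the start.

Now for what the drawing leaves open. Does H3 part from the metal entirely? The drawing leaves it out, but at the end H3 is still held by Ru3 as well. Where does H6 finish? At the end H6 is still on N6 and holds O4, and the two ions lie together as a pair.

What do the distances look like in the reactant form and the product form? Bond lengths at the start and the end are left out, as too few were checked. That leaves the transition state. Watch H3 first. C5-H3 is 1.59 Å at the transition state, and at the transition state Ru3-H3 stands at 1.73 Å. Now watch H6. At the transition state O4···H6 comes to 1.74 Å, and N6-H6 comes to 1.04 Å at the transition state. Then take the carbonyl unit. At the saddle point O4-C5 stands at 1.25 Å. Two angles follow. The angle Ru3-H3-C5 measures 143° in the transition state, and the angle N6-H6-O4 is 160° in the transition state. Last comes the pincer. Ru3-N6 comes to 2.17 Å in the transition state.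

OrbMol v2 aims to copy ωB97M-V/def2-TZVPD; a small network trained at that level on similar steps corrected its electronic energies. Now back to your question. Counting starts at the first minimum, with gas-phase electronic energy. The step passes over a saddle point 5.2 kcal/mol above the start. A single conformer and arrangement of the partners was followed, and a lower one is not ruled out. The second minimum sits 3.1 kcal/mol above the first, which leaves 2.1 kcal/mol for the reverse step. In one direction, forward or back, the barrier is near the error of the method. Keep one last point in mind as you read these energies. The electronic energies contain no zero-point energy, and a hydrogen moves in this step.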